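`COc1cccc([C@H:5]([CH:7]=[CH2:1])[O:6][C:9](C(Cl)(Cl)Cl)=[NH:3])c1`

Take N3-C1, the bond that has to be made, and O6-C5, the bond that has to be broken, in this reaction: `COc1cccc([C@H:5]([CH:7]=[CH2:1])[O:6][C:9](C(Cl)(Cl)Cl)=[NH:3])c1>>COc1cccc(/[CH:5]=[CH:7]/[CH2:1][NH:3][C:9](C(Cl)(Cl)Cl)=[O:6])c1`. The step drawn here, read from left to right, is a [3,3]-sigmatropic rearrangement of an allylic imidate to an amide (the Overman type).

What do you have on the left? Start at C5. It carries a hydrogen, O6, a benzene ring with a methoxy group meta to C5, and a vinyl group made of C7 and C1, with C1 as the methylene end. As drawn, C5 is a stereocentre with one defined configuration. O6 links C5 to C9, and C9 carries a trichloromethyl group and a double bond to N3, which bears one hydrogen.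

Which other bonds have to change? Four of them, each in its order: C9-O6 rises to a double bond, N3-C9 drops to a single bond, C5-C7 rises to a double bond, and C7-C1 drops to a single bond. Can you see the ring that these bonds describe? At the saddle point the reacting atoms N3, C9, O6, C5, C7 and C1 form a ring of six atoms, and its shape is a chair.

What do you get on the right? You get an amide: C9 is now a carbonyl carbon, and N3 bears C9, C1 and its hydrogen. C1 is a methylene group between N3 and C7. C5 has stopped being a stereocentre, and its new double bond to C7 is drawn trans. The methoxy group and the trichloromethyl group stay on the same atoms.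

Both barriers are electronic energies in the gas phase, counted from the reactant at its lowest located minimum, on geometries from B3LYP-D3(BJ)/def2-SVP. Between B3LYP-D3(BJ)/def2-SVP and B3LYP-D3(BJ)/def2-TZVP this step's barrier moves by -3.1 kcal/mol: from 27.4 kcal/mol to 24.3 kcal/mol. Of its class 122 steps are computed alike: for them that move has a median of -1.3 kcal/mol, and eight of ten lie between -2.5 kcal/mol and -0.2 kcal/mol: this step lies under the lower end of that span. The barrier at B3LYP-D3(BJ)/def2-SVP with the class's median added came within 1.2 kcal/mol of the barrier at B3LYP-D3(BJ)/def2-TZVP in eight of ten or more of these steps: allow for as much on a next step of the class. This step's own sum, 26.1 kcal/mol, misses its barrier at B3LYP-D3(BJ)/def2-TZVP by 1.8 kcal/mol: more than the allowance; with nothing added the two barriers lie 3.1 kcal/mol apart; this step is itself among the 122 steps counted. With the geometries unchanged, a better level, ωB97M-V/def2-TZVP, gives this step a barrier of 33.5 kcal/mol.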